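A: The forecaster saw only the structures: `c1(ccc(cc1)/C=C/C#N)[C@@H]([N:2](C1CC1)CCC[CH2:1][Br:4])c1ccnc(n1)Nc1ccc(C#N)cc1>>C1[CH2:1][N+:2](CC1)(C1CC1)[C@@H](c1nc(Nc2ccc(cc2)C#N)ncc1)c1ccc(/C=C/C#N)cc1.[Br-:4]`. In kind, the step is a cyclisation in which an amine drives out bromide from its own chain. The first thing the forecaster reasoned was that a neutral reactant would have to become a separated cation and bromide in the gas phase, and that this creation of charge would be costly.

B: What should that cost do to the transition state?

A: It should push the barrier up. The forecaster expected a late transition state, with much of the charge transfer to bromine developed.

B: Which bonds are at stake, and what ring results?

A: N2-C1 forms and C1-Br4 breaks. The ring in the product has five atoms.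

B: Would the groups on the nitrogen matter?

A: The forecaster judged that the cyclopropyl group would make the nitrogen slightly less nucleophilic. It reasoned that the pyrimidine ring should also reduce the nitrogen's donor power. The forecaster argued that the tether would bend the attack away from linear.

B: Anything pulling the other way?

A: The forecaster argued that bromide should be a good leaving group. It thought the large polarizable framework could stabilise the developing cation. The forecaster concluded that the balance of these effects should set the barrier.

B: And the two distances?

A: The forecaster expected C1-Br4 to be greatly stretched at the transition state. It reasoned that the late transition state and the ring's hold on the nitrogen would make N2-C1 fairly advanced.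

B: Now the calculation. What stands behind its numbers?

A: The source of both energies and geometries is OrbMol v2, a neural network potential. Gas-phase electronic energy is meant, counted from the reactant-side minimum.

B: How high does the barrier lie?

A: The calculation arrives at a barrier that comes to 26.7 kcal/mol. The blind guess of 28.0 kcal/mol for the barrier came out 1.3 kcal/mol too high. Beside it stands a 4.3 kcal/mol reaction energy from one end of the path to the other, with the products still together as an ion pair. The path began from a single starting conformer.

B: Take the forming bond next. How far has it come?

A: Bond orders are Wiberg values, by GFN2-xTB. The product has N2-C1 measuring 1.52 Å at the path's end. The saddle point has N2-C1 of length 2.03 Å in the transition structure. The guess of 2.03 Å for N2-C1 came out right to the printed digit. That same picture carries a bond order of 0.35 for N2-C1.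

B: And the breaking bond?

A: The reactant has C1-Br4 measuring 1.96 Å at the path's reactant end. The saddle point shows a bond order of 0.52 for C1-Br4 at the saddle point, with C1-Br4 measuring 2.55 Å at the transition state. The guess of 2.60 Å for C1-Br4 ended up 0.05 Å too long. The potential mimics ωB97M-V with def2-TZVPD. The reaction energy is uphill only because nothing solvates the ions in the gas phase: in a polar solvent such a ring closure runs downhill, to the ammonium salt.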